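Groups at the reacting atoms, straight off the drawing: `C[B:9](C)[CH2:6]/[CH:7]=[CH:1]/c1ccc(C#N)cc1>>C[B:9](C)[C@@H:1](c1ccc(C#N)cc1)[CH:7]=[CH2:6]`. The step drawn here, read from left to right, is a 1,3-borotropic shift of an allylboron compound.

The reactant is one neutral molecule, and nothing else is drawn on the left. B9 is a boron with three carbons on it: two methyl groups and the methylene carbon C6. No formal charge stands on boron or anywhere else in the molecule. C6 carries two hydrogens and has a single bond to C7. C7 carries one hydrogen and has a double bond to C1, drawn trans. C1 carries one hydrogen and the aryl group, a benzene ring with a cyano group para to the point of attachment. So C6, C7 and C1 make up the allyl unit, with boron at one end and the aryl group at the other. The two ends differ as drawn: besides boron and C7, C6 bears hydrogens alone, while C1 bears the aryl group and a hydrogen. The reactant has no stereocentre.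

Four bonds change, all of them in this short stretch of the molecule. B9-C1 forms. B9-C6 breaks. C6-C7 rises to a double bond. C7-C1 drops to a single bond.

The product is an isomer of the reactant. What is new in it: boron stands on C1, which now bears boron, the aryl group, one hydrogen and C7, and is a stereocentre, drawn as one enantiomer; C6 and C7 form a terminal vinyl group. The two methyl groups keep their place on B9, the cyano group and the benzene ring are the same on both sides, and every hydrogen keeps its carbon.

In this class one molecule passes through the saddle point; level, geometries and harmonic frequencies: B3LYP-D3(BJ)/def2-SVP; an ideal gas, 298.15 K, 1 atm; barriers count from the reactant at its lowest located minimum. From electronic to Gibbs free energy a barrier adds three changes: zero-point energy, thermal enthalpy, and entropy times minus the temperature. In electronic energy 16.2 kcal/mol, in free energy 20.2 kcal/mol: this reaction's correction comes to +4.0 kcal/mol. The entropy term alone comes to +3.9 kcal/mol: a single molecule keeps its translation and nearly all its rotation on the way to the saddle point. Four in five of 131 counted reactions of the class show a correction from +1.4 kcal/mol to +4.1 kcal/mol, median +2.8 kcal/mol; here it lies inside that range. A margin of 1.4 kcal/mol around the electronic barrier plus 2.8 kcal/mol took in at least four in five of these reactions: keep it for a further reaction. Here: 19.0 kcal/mol by the sum, 20.2 kcal/mol by the calculation: 1.2 kcal/mol apart, inside the margin.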